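In `C[C:3]([CH3:9])=[C:7](C)[C:4](c1cccc(F)c1)=[O:5]>>C[C:3](=[CH2:9])/[C:7](C)=[C:4](/c1cccc(F)c1)[OH:5]`, one bond is made and one is broken: H9-O5 forms and H9-C9 breaks. The hydrogen H9 sits on the methyl carbon C9, which is attached to C3, and it ends up on the carbonyl oxygen O5. The atoms between them run in a chain: C9, C3, C7, C4, O5. Along that chain the drawn bonds change as well: C9-C3 rises to a double bond, C3-C7 drops to a single bond, C7-C4 rises to a double bond, and C4-O5 drops to a single bond. The fluorinated aryl ring on C4 is drawn alike on both sides.

The step drawn here, read from left to right, is a [1,5] sigmatropic shift of hydrogen from a methyl group, cis to the carbonyl group, to the oxygen of an enone or enal, giving a dienol.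

How high is the barrier to this shift? The saddle point and the minima on both sides were optimised at B3LYP-D3(BJ)/def2-SVP, and each further level is a single point on those structures. The setting, unless another is named: electronic energy, B3LYP-D3(BJ)/def2-SVP, the gas phase, with a barrier measured from the reactant at its lowest located minimum. For the passage of H9 from C9 to O5, the calculation gives a 27.8 kcal/mol barrier at B3LYP-D3(BJ)/def2-SVP in the gas phase, in electronic energy, above the reactant at its lowest located minimum.

What do the other levels give for the same saddle point? The level that keeps the basis set of the geometry and uses another functional yields a 30.3 kcal/mol barrier at ωB97X-D/def2-SVP//B3LYP-D3(BJ)/def2-SVP in the gas phase, in electronic energy, above the reactant at its lowest located minimum. The remaining level, which differs in both functional and basis set, arrives at a 31.8 kcal/mol barrier at ωB97M-V/def2-TZVP//B3LYP-D3(BJ)/def2-SVP in the gas phase, in electronic energy, above the reactant at its lowest located minimum.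

What separates the enone `CC(C)=C(C)C(=O)c1cccc(F)c1` from the dienol `C=C(C)/C(C)=C(\O)c1cccc(F)c1`? The level of the geometry places between them an 11.2 kcal/mol reaction energy at B3LYP-D3(BJ)/def2-SVP in the gas phase, in electronic energy, between the reactant and the product, each at its lowest located minimum. The single point with the same basis set yields an 11.9 kcal/mol reaction energy at ωB97X-D/def2-SVP//B3LYP-D3(BJ)/def2-SVP in the gas phase, in electronic energy, between the reactant and the product, each at its lowest located minimum. The remaining level comes to a 10.6 kcal/mol reaction energy at ωB97M-V/def2-TZVP//B3LYP-D3(BJ)/def2-SVP in the gas phase, in electronic energy, between the reactant and the product, each at its lowest located minimum.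

How far does each barrier stand from the one at the level of the geometry? For the level that keeps the basis set, in electronic energy in the gas phase, the change from B3LYP-D3(BJ)/def2-SVP to ωB97X-D/def2-SVP//B3LYP-D3(BJ)/def2-SVP raises the barrier, counted from the reactant at its lowest located minimum, by 2.5 kcal/mol. For the level that differs in both functional and basis set, in electronic energy in the gas phase, the change from B3LYP-D3(BJ)/def2-SVP to ωB97M-V/def2-TZVP//B3LYP-D3(BJ)/def2-SVP raises the barrier, counted from the reactant at its lowest located minimum, by 4.0 kcal/mol.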